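`C[C@@H:5]1[N:2]=[N:9][CH2:7][CH:1]=[C:8]1Br>>C/[CH:5]=[C:8](/Br)[CH:1]=[CH2:7].[N:2]#[N:9]`

`C[C@H:5]1[N:2]=[N:9][CH2:7][CH:1]=[C:8]1C(=O)C(F)(F)F>>C/[CH:5]=[C:8](/C(=O)C(F)(F)F)[CH:1]=[CH2:7].[N:2]#[N:9]`

The two reactions shown share their class: either one, taken from left to right as drawn, is a retro-Diels-Alder loss of dinitrogen from a 3,6-dihydropyridazine to a diene.

The one change between the two structures is on C8: the bromo member carries a bromine atom there, the trifluoroacetyl member a trifluoroacetyl group, joined through its ketone carbon, with three fluorines on the carbon beyond. On the left of each arrow stands a single six-membered ring with two neighbouring nitrogens in it and one methyl group. By labels, the ring runs C5, N2, N9, C7, C1, C8 and back to C5; the methyl group is on C5, and C7 is a methylene carbon. On the right stand two separate molecules: an open-chain diene and dinitrogen. Two bonds break, C5-N2 and C7-N9, which opens the ring and releases N2 and N9 as one molecule. C5-C8 rises to a double bond, C1-C7 rises to a double bond, N9-N2 rises to a triple bond, and C8-C1 drops to a single bond. On the left the changed group sits on a ring carbon bonded to C5, one of the two carbons that lose a bond to nitrogen, and two bonds away from C7, the other one. On the right it sits on C8 of the diene, between C5 and C1.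

Reaction energies are ranked with their signs, the more negative being the lower, and not ranked at 1.0 kcal/mol or less apart; at neither level is a structure relaxed again: reactants and products stand as optimised at B3LYP-D3(BJ)/def2-SVP; what is compared throughout is the electronic reaction energy in the gas phase; right-hand side less left-hand side, taken between the separate, relaxed molecules of the two sides: that is either member's reaction energy.

At B3LYP/def2-SVP, -35.7 kcal/mol is computed as the reaction energy of the bromo member, -31.7 kcal/mol as that of the trifluoroacetyl member: a difference of 4.0 kcal/mol, and the bromo member lies lower.

At B3LYP-D3(BJ)/def2-SVP the reaction energy of the bromo member is -31.2 kcal/mol and that of the trifluoroacetyl member -27.4 kcal/mol; the difference comes to 3.8 kcal/mol, and the lower value belongs to the bromo member.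

The difference, the trifluoroacetyl member's reaction energy less the bromo member's, is itself a reaction energy: that of a formal exchange, the trifluoroacetyl member's reaction run forwards and the bromo member's run backwards.

As the level changes, the bromo member's reaction energy shifts by +4.5 kcal/mol, the trifluoroacetyl member's by +4.3 kcal/mol; the difference reads +4.0 kcal/mol at B3LYP/def2-SVP and +3.8 kcal/mol at B3LYP-D3(BJ)/def2-SVP and so changes by 0.2 kcal/mol.

For this class the count runs over 315 pairs, which draw on 253 reactions: a pair's difference changes by a median of 0.4 kcal/mol, against 4.3 kcal/mol for a reaction energy alone, both as sizes; in eight pairs out of ten the change is 0.9 kcal/mol or less; ranking is possible at B3LYP/def2-SVP for 237 pairs: at B3LYP-D3(BJ)/def2-SVP the ranking comes out the same in 217, opposite in none, too close to call in 20; that count includes this pair.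

For one more pair from the class, carry the difference at B3LYP/def2-SVP over unchanged; eight times out of ten the difference at B3LYP-D3(BJ)/def2-SVP lies within 0.9 kcal/mol of that; of the 237 ranked pairs the ranking survives in 217; the 0.4 kcal/mol of a difference compares with 4.3 kcal/mol for a reaction energy on its own: at least double; the accuracy of either level is not what these counts test.

The rule, applied to this pair, misses by 0.2 kcal/mol, within the 0.9 kcal/mol allowed; the ranking is the same both times: the bromo member lies lower at B3LYP/def2-SVP and at B3LYP-D3(BJ)/def2-SVP.

How often such an estimate holds was counted on some computed cases of the class; for further cases it may hold less often.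

The reaction energies are better taken from ωB97M-V/def2-TZVP, which on the same geometries gives -36.1 kcal/mol for the bromo member and -33.3 kcal/mol for the trifluoroacetyl member.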